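`CC(C)[C:6](C(C)C)=[CH:1][CH2:5][N:2]=[N+:7]=[N-:4]`

Which bonds does the step below make and break, between which labelled atoms, and what sits at those atoms? Two isopropyl groups sit on C6, the alkene carbon at one end of the three-carbon chain C6, C1, C5, and the azide group sits on C5 at the other end, in the reaction as drawn: `CC(C)[C:6](C(C)C)=[CH:1][CH2:5][N:2]=[N+:7]=[N-:4]>>CC(C)[C:6](C(C)C)([CH:1]=[CH2:5])[N:4]=[N+:7]=[N-:2]`. The step drawn here, read from left to right, is a [3,3]-sigmatropic shift of an allylic azide (Winstein rearrangement). The reactant, `CC(C)[C:6](=[CH:1][CH2:5][N:2]=[N+:7]=[N-:4])C(C)C`, is a primary allylic azide: C5 is a methylene carbon, bonded to the azide group through N2, and the double bond lies between C1 and C6. The product, `[CH2:5]=[CH:1][C:6]([N:4]=[N+:7]=[N-:2])(C(C)C)C(C)C`, is its tertiary allylic isomer: C6 is a saturated carbon that bears the azide group through N4, and C5 is the terminal methylene of a vinyl group. On the product side N4-C6 is the new bond, and N2-C5 is gone. Between the carbons, C5-C1 rises to a double bond and C1-C6 drops to a single bond. Within the azide group, N4 is the terminal nitrogen with the negative formal charge in the reactant and the carbon-bound nitrogen in the product, and N2 exchanges these two roles with it. Throughout this class one molecule becomes another; for both reaction energies the reactant side's energy is taken off the product side's: a difference between the reactant and the product, each at its lowest located minimum; the level is B3LYP-D3(BJ)/def2-SVP in the gas phase, for geometries and harmonic frequencies too. A correction of -0.5 kcal/mol leads from this step's reaction energy of 1.0 kcal/mol in electronic energy to 0.5 kcal/mol with zero-point energy. Zero-point energy is what vibrations hold even at absolute zero; as many molecules leave as entered, and what changes is how stiff the vibrations are. Over all 14,077 computed steps in which one molecule becomes another, whatever their class, none larger than 26 non-hydrogen atoms, the correction has a median of 0.0 kcal/mol, and four in five lie between -0.9 kcal/mol and +1.8 kcal/mol; a step of an unknown class can go by its electronic reaction energy alone, give or take 1.8 kcal/mol. The 108 steps counted for this class have their median correction at -0.5 kcal/mol, and four in five of the corrections lie between -0.9 kcal/mol and -0.3 kcal/mol; the step told here stands inside that range. The class's rule gives a further step's reaction energy with zero-point energy as its electronic reaction energy less 0.5 kcal/mol, give or take 0.4 kcal/mol, that range's farthest reach from its median; both margins are on the correction between the two kinds of energy, neither on the level's own error. This step by the coarser rule: 1.0 kcal/mol unchanged, against 0.5 kcal/mol from the calculation, a gap of 0.5 kcal/mol, inside that rule's margin of 1.8 kcal/mol. With the class's median, 1.0 kcal/mol less 0.5 kcal/mol, the estimate for this step, 0.5 kcal/mol, meets the computed value to the tenth; of the two the class's rule lands nearer.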